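Two new bonds have to appear in `CC[C:5]#[N+:8][CH2-:7].CO[C@@H](C)[CH:9]=[O:6]>>CC[C:5]1=[N:8][CH2:7][O:6][C@@H:9]1[C@H](C)OC`: C5-C9 and C7-O6. No bond breaks outright as drawn. C9-O6 drops to a single bond in the product, and C5-N8 drops from a triple to a double bond. The step drawn here, read from left to right, is a 1,3-dipolar cycloaddition of a nitrile ylide to a carbonyl group. Now I sort the atoms by molecule: partner A is `[CH2-:7][N+:8]#[C:5]CC`, which bears C5, C7 and N8, and partner B is `CO[C@@H](C)[CH:9]=[O:6]`, which bears O6 and C9.

Next I read the groups off the drawing. C5 carries an ethyl group. C7 is a bare methylene end with a formal negative charge, and N8 holds the formal positive charge. C9 carries one hydrogen and a carbon with a methoxy group and a methyl group on it. O6 is a carbonyl oxygen with nothing else attached. The product is drawn with a five-membered ring.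

That leaves me with open questions. Where on the path does the saddle point sit? Which way do electrons move between the partners? What does it cost to bend each one into shape? How high is the barrier, and where does the step end?

I take the geometry now. The optimised saddle point has C5-C9 at 2.12 Å and C7-O6 at 2.70 Å at the transition state. For comparison, the finished ring has C5-C9 at 1.52 Å at the product end of the path and C7-O6 at 1.43 Å.

Distances alone do not finish the job, so I turn to bond orders. By bond order is meant the Wiberg bond order in the IAO basis, by charge the IAO charge, at B3LYP-D3(BJ)/def2-SVP. Which new bond has come further? The structure carries a C5-C9 bond order of 0.35 at the transition state and a C7-O6 bond order of 0.12. At the transition state, C5-C9 is further along than C7-O6. What about the bonds already in place? Here I find a C9-O6 bond order of 1.63 at the transition state and a C7-N8 bond order of 1.61. Now I can place the saddle point on the path: the two forming bonds have made 24% of their change in bond order on average, and the transition state is early.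

On to the electrons. The frontier orbitals come in here: the gap from the HOMO of partner A to the LUMO of partner B at B3LYP-D3(BJ)/def2-SVP, 4.4 eV, is smaller than the gap from the HOMO of partner B to the LUMO of partner A at B3LYP-D3(BJ)/def2-SVP, 6.6 eV. I check that against the atoms. O6 shows a charge of -0.38 e on O6 at the reactant end of the path beside a charge of -0.51 e on O6 at the transition state. C5 shows a charge of -0.08 e on C5 at the reactant end of the path beside a charge of 0.08 e on C5 at the transition state.

Now I need energies. Unless something else is named, an energy here is an electronic energy at ωB97M-V/def2-TZVP on geometries from B3LYP-D3(BJ)/def2-SVP in the gas phase, and a barrier is counted from the separated molecules. What does the bending cost? The electronic distortion energy of partner A at B3LYP-D3(BJ)/def2-SVP in the gas phase, 5.4 kcal/mol, is smaller than that of partner B, 10.6 kcal/mol. Against that cost I set an electronic interaction energy of -20.8 kcal/mol between the two distorted partners at the transition state at B3LYP-D3(BJ)/def2-SVP in the gas phase.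

How high is the saddle point? The calculation gives a barrier in electronic energy above the separated molecules at ωB97M-V/def2-TZVP//B3LYP-D3(BJ)/def2-SVP in the gas phase that comes to -1.4 kcal/mol. Beside it stands a barrier in electronic energy above the complex of the two partners at ωB97M-V/def2-TZVP//B3LYP-D3(BJ)/def2-SVP in the gas phase that comes to 2.8 kcal/mol. Counted from the separated molecules this barrier is negative: the two first bind to a complex 4.2 kcal/mol below them, and the saddle point still lies below where they started.

One question remains, the end of the step. The path finishes with a -65.9 kcal/mol reaction energy in electronic energy between the separate, relaxed molecules of the two sides at ωB97M-V/def2-TZVP//B3LYP-D3(BJ)/def2-SVP in the gas phase.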